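`[CuH:3]<-1<-2(<-[P](CCC[P]1(C)C)(C)C)<-[CH:2](CSc1sc(NC(Nc3ccc(c(C(F)(F)F)c3)Cl)=O)nn1)=[CH2:1]2`

Both sides of the step keep the two phosphorus atoms of the chelate ring on Cu3, and both keep the aryl urea on its aromatic ring of carbon, nitrogen and sulfur. The step is `[CuH:3]<-1<-2(<-[P](CCC[P]1(C)C)(C)C)<-[CH:2](CSc1sc(NC(Nc3ccc(c(C(F)(F)F)c3)Cl)=O)nn1)=[CH2:1]2>>[Cu:3]<-1([CH2:1][CH2:2]CSc2nnc(s2)NC(=O)Nc2ccc(Cl)c(c2)C(F)(F)F)<-[P](C)(C)CCC[P]1(C)C`. As drawn, the step is an insertion of an alkene into a copper-hydrogen bond that leaves copper on the end carbon. On the metal, Cu3 holds the hydrogen H3 and, side-on, the alkene C1-C2. In the starting complex Cu3 holds bis(dimethylphosphino)propane. The alkene is terminal: C1 bears two hydrogens, and C2 bears one hydrogen and a methylene group that leads through sulfur to the aromatic ring. As drawn, C2-H3 forms while Cu3-H3 and Cu3-C2 break. In the drawn end, Cu3 holds C1 as an alkyl carbon, and C2 carries the former H3. Coordinates and energies were computed with OrbMol v2 (a neural network potential); the potential was trained to reproduce ωB97M-V/def2-TZVPD, and geometries and energies carry a correction from a small network, which learned at that level from related steps but from none that leave copper on the end carbon. Which way round does the hydrogen and the metal add across the alkene? The drawing fixed the direction of addition, the calculation did not choose it, and the direction with Cu3 on C2 is not part of this account. Does the hydride attack some other group of the molecule first? Whether the hydride would take another group of the molecule first was not examined. Which spin state applies? All three points were computed with paired spins, as a singlet. What happens to the bonds at the metal on the way up? Cu3-H3 is 1.59 Å in the first minimum and 1.62 Å in the transition structure, and Cu3-C2 is 2.16 Å in the first minimum and 2.11 Å at the transition state. What happens at the alkene carbons? C2-H3 is 1.65 Å at the transition state, and C2-C1 passes from 1.36 Å in the first minimum to 1.42 Å in the transition structure. Bond lengths at the end are left out, as too few were checked. What does the step cost in energy? Barriers count from the starting form, as gas-phase electronic energy. The insertion has a barrier of 9.1 kcal/mol. The path began from one starting conformer. The second minimum sits 17.9 kcal/mol below the first, which leaves 27.0 kcal/mol for the reverse step. Zero-point energy is missing from the electronic energies, and a hydrogen moves in this step.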